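Reacting atoms as drawn, left side, `C[Si:8](C)(C)[C:6](c1ccc(F)cc1)=[O:5]`: the carbonyl carbon C6 carries a trimethylsilyl group through Si8 and a para-fluorophenyl ring, and O5 is the carbonyl oxygen. Right side, `C[Si:8](C)(C)[O:5][C:6]c1ccc(F)cc1`: the trimethylsilyl group hangs on O5, and C6 holds just O5 and the ring. As drawn, from left to right, this step is a 1,2-shift of silicon from carbon to oxygen in an acylsilane.

Bookkeeping, for later me: each side is a single neutral molecule, built from the same atoms, and the two are isomers. Si8-O5 is the new bond on the product side, and O5 turns from a terminal oxygen into a bridge between Si8 and C6. Si8-C6 breaks, and the link between silicon and the acyl carbon is gone. Silicon still has four bonds, with O5 in the place of C6. C6-O5 drops to a single bond: the right-hand drawing has one line between those two atoms where the left-hand one has two. Bond count at C6: on the left, the double bond to O5 plus single bonds to Si8 and the ring make four; on the right, one bond to O5 and one to the ring make two, with no hydrogen added and no formal charge. In the product C6 is a carbene carbon.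

Throughout this class one molecule becomes another; both reaction energies are taken between the reactant and the product, each at its lowest located minimum, the reactant side's energy being taken off the product side's; the level is B3LYP-D3(BJ)/def2-SVP in the gas phase, for geometries and harmonic frequencies too; 298.15 K, every species an ideal gas at 1 atm. In electronic energy the reaction energy is 27.7 kcal/mol, in free energy 26.7 kcal/mol: this step's correction comes to -1.0 kcal/mol. -0.3 kcal/mol is the entropy term by itself: with the count of molecules unchanged, translation carries over and rotation nearly so; the rest of the correction, -0.7 kcal/mol, is zero-point energy and thermal enthalpy. Leaving the class aside and counting all 14,077 computed steps in which one molecule becomes another, none larger than 26 non-hydrogen atoms, 0.0 kcal/mol is the median correction, and from -1.7 kcal/mol to +2.8 kcal/mol lie four in five; a step of an unknown class can go by its electronic reaction energy alone, give or take 2.8 kcal/mol. Within the class, over 105 counted steps, the correction has its median at -0.8 kcal/mol; -1.5 kcal/mol to -0.1 kcal/mol holds four of five; the step told here stands inside that range. On a further step of the class the estimate of the reaction energy in free energy is its electronic reaction energy less 0.8 kcal/mol, give or take 0.7 kcal/mol, as far as that range reaches from the median; neither margin says how accurate a reaction energy is at this level: each measures the spread of the correction. Worked on this step, the rule by the count of molecules keeps 27.7 kcal/mol; computed: 26.7 kcal/mol; 1.0 kcal/mol apart, inside the count's margin of 2.8 kcal/mol. The class's rule on this step: 27.7 kcal/mol less 0.8 kcal/mol gives 26.9 kcal/mol, 0.2 kcal/mol from the computed 26.7 kcal/mol, inside the class's margin of 0.7 kcal/mol; of the two the class's rule lands nearer.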